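`CC(C)C[C:2](=O)[O:1]/[C:5](C)=[CH:9]\[C:3](C(F)(F)F)=[O:8]`

O8-C2 forms and O1-C2 breaks: the acyl carbon C2 leaves the oxygen O1 and ends up on the oxygen O8 of the same molecule. In labelled form the reaction is `CC(C)C[C:2](=O)[O:1]/[C:5](C)=[CH:9]\[C:3](C(F)(F)F)=[O:8]>>CC(C)C[C:2](=O)[O:8]/[C:3](C(F)(F)F)=[CH:9]\[C:5](C)=[O:1]`.

Read along its chain, the reactant, `C/[C:5](=[CH:9]/[C:3](=[O:8])C(F)(F)F)[O:1][C:2](=O)CC(C)C`, runs O1, C5, C9, C3, O8. O1 is the single-bonded oxygen of an ester and stands between C2 and C5. C2 is the carbonyl carbon of that ester. It keeps its own carbonyl oxygen and carries a methylene group that leads on to an isopropyl end, which gives a branched acyl part of five carbons, counting C2. C5 carries a methyl group and is double-bonded to C9, a carbon with one hydrogen. C9 is single-bonded to C3, a ketone carbon that holds O8 as its carbonyl oxygen and carries a trifluoromethyl group.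

The move of the acyl group is not the whole change, as the chain has to rearrange too. C5-O1 rises to a double bond, C9-C5 drops to a single bond, C3-C9 rises to a double bond and O8-C3 drops to a single bond.

The product, `C[C:5](=[O:1])/[CH:9]=[C:3](\[O:8][C:2](=O)CC(C)C)C(F)(F)F`, is again an ester and an isomer of the reactant. O8 is now the single-bonded ester oxygen, on C3. C3 keeps the trifluoromethyl group and has become the alkene carbon, double-bonded to C9. C5 keeps its methyl group and has become the ketone carbon, with O1 as its carbonyl oxygen. C9 still stands in the middle with its one hydrogen. Each group stays on its own carbon; what swaps is which end of the chain is the ketone and which end holds the ester.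

For this reaction's class there is a card, counted over 35 reactions that we computed ourselves; as drawn, each is a 1,5-shift of an acyl group between the two oxygens of an enol ester of a 1,3-dicarbonyl compound, and each has a path that joins its two ends; all of them start from an enol formate, acetate or other ester formed at the acetyl group of a 1,3-diketone, or an enol acetate formed at the formyl group of a 3-oxoaldehyde, and have 14 to 23 non-hydrogen atoms in all; the same holds of this reaction, which is not one of them. Energies are electronic energies at ωB97M-V/def2-TZVP//B3LYP-D3(BJ)/def2-SVP in the gas phase; a barrier counts from the minimum at the reactant end of the path. On the card the middle eight tenths of the barriers run from 12.4 kcal/mol to 16.6 kcal/mol, around a median of 14.5 kcal/mol: that median is the estimate for this reaction. Tried on its own members, each left out in turn, the median of the others misses the calculated barrier by 1.1 kcal/mol on the mean; 77% of these estimates lie within two kcal/mol. This reaction's calculated barrier is 15.1 kcal/mol. That lies inside the span of the card's middle eight tenths. The estimate is 0.6 kcal/mol too low; this miss is about as large as the card's mean error, 1.1 kcal/mol. At the saddle point, for O8-C2 eight of ten of the card's reactions have 1.67 Å to 1.78 Å; their median, the estimate, is 1.75 Å, and the calculation gives 1.81 Å, 0.06 Å from it; for O1-C2 eight of ten of the card's reactions have 1.68 Å to 1.80 Å; their median, the estimate, is 1.76 Å, and the calculation gives 1.80 Å, 0.04 Å from it. As judged by how far its bonds have changed, the saddle point is central.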